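The forecaster had before it only the drawn structures, the list of bonds that change, and the method to be applied; no energy, length or bond order from the calculation was available to it. The reactant `C=[CH:4][C:1]1=[N:9][C:6]1(C)C` is a three-membered ring made of C1, N9 and C6. C1 is doubly bonded to N9 and carries the vinyl group through C4, while C6 carries two methyl groups. In the product `C=[CH:4][C:6](C)(C)[N+:9]#[C-:1]` the ring is gone. C6-C4 forms, C6-C1 breaks and C1-C4 breaks, which leaves C1 attached to N9 alone and C6 bearing the two methyl groups, the vinyl group and the nitrogen.

The forecaster reasoned that opening the small ring would ease the migration relative to an ordinary shift of a group between neighbouring atoms. It reasoned that a vinyl group would spread charge over a bridged arrangement and should therefore move more readily than a saturated group. The methyl groups on C6 were expected to support positive character arising there, and the lone pair on nitrogen was expected to feed density toward C1. Against these aids the forecaster thought that turning the imine-type carbon into an isocyanide carbon would still cost reorganisation, and the barrier it guessed was meant to balance the two sides. For the geometry the forecaster pictured C4 bridging C1 and C6, with the new bond expected to be the longer of the two contacts to C4 because it thought that bond making would trail bond breaking. From the release on ring opening and a product expected to lie below the reactant, the forecaster concluded that the transition state would be central.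

Turning to the calculation, the geometry of the saddle point comes up before any energy. The optimised structure, characterised by a single imaginary frequency of 476i cm-1, has a C6-C4 distance of 1.90 Å at the transition state. On this contact, the forecast of 2.15 Å for C6-C4 came out 0.25 Å too long. The bond from the migrating carbon to its origin starts from a C1-C4 distance of 1.44 Å at the reactant end of the path and stands at a C1-C4 distance of 1.58 Å at the transition state. The forecast of 1.95 Å for C1-C4 came out 0.37 Å too long. The ring bond completes the triangle of reacting carbons: C6-C1 at the transition state, 1.77 Å, is longer than C1-C4, 1.58 Å.

The height of the saddle point needs a convention: barriers are counted from the minimum at the reactant end of the path; unless something else is named they are given in electronic energy, in the gas phase, at ωB97M-V/def2-TZVP//B3LYP-D3(BJ)/def2-SVP. The functionals applied to the same geometries can be set side by side: the barrier in electronic energy above the minimum at the reactant end of the path in the gas phase, always with the saddle point and the minima on both sides as optimised at B3LYP-D3(BJ)/def2-SVP, comes to 56.5 kcal/mol at B3LYP-D3(BJ)/def2-SVP, 54.3 kcal/mol at M06-2X/def2-TZVP and 55.4 kcal/mol at ωB97M-V/def2-TZVP. Regarding this height, the blind forecast of 33.0 kcal/mol for the barrier in electronic energy above the minimum at the reactant end of the path at ωB97M-V/def2-TZVP//B3LYP-D3(BJ)/def2-SVP in the gas phase came out 22.4 kcal/mol too low. Across the whole step the computed path ends with a reaction energy of -12.7 kcal/mol in electronic energy between the minima at the two ends of the path at ωB97M-V/def2-TZVP//B3LYP-D3(BJ)/def2-SVP in the gas phase.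

What remains is the place of the saddle point along the change in bonding. A definition is required here: by bond order is meant the Wiberg bond order in the IAO basis, by charge the IAO charge, at B3LYP-D3(BJ)/def2-SVP. For the individual bonds, C6-C4 has made 41% of its change in bond order at the transition state, C6-C1 has made 53% of its change in bond order, and C1-C4 has made 25% of its change in bond order. By this measure the guess that bond making would trail bond breaking does not hold at C4: C6-C4 is further along than C1-C4. As a single figure, on average the three forming and breaking bonds stand at 40% of their change in bond order. As to the character of the transition state, the blind forecast that the transition state would be central does not hold: the saddle point is early.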